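I start with the ring. `O=C1NC[CH2:3][NH:1]1` is a five-membered ring holding a carbonyl carbon flanked by two nitrogens, each carrying one hydrogen, and two methylene carbons that close the ring. C3 is one of those methylene carbons. Its neighbours are N1 on one side and the other methylene carbon on the other. It bears H3a and H3b.

Now the products, `[H][H]` and `O=C1NC[C-:3]=[NH+:1]1`. Both hydrogens leave the same carbon. C3-H3b breaks. C3-H3a breaks. H3b-H3a forms. That is a loss of dihydrogen from one single carbon. C3 is drawn with a negative formal charge afterwards, N1 with a positive one, and C3-N1 rises to a double bond. N1 keeps its own hydrogen. The carbonyl group and the other nitrogen are drawn unchanged.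

At the saddle point the reacting atoms C3, H3a and H3b form a ring of three atoms. I fix that picture and move on.

The geometries, the saddle point's and those of the minima on both sides, were optimised at B3LYP-D3(BJ)/def2-SVP. Every other level is a single point on them. My questions are plain. How high is the climb to this saddle point? What does each of the other functionals give for it? What does the reaction cost from end to end? How many kilocalories lie between one level and the next?

I need a convention before any energy: energies are given in electronic energy at B3LYP-D3(BJ)/def2-SVP in the gas phase, unless something else is named, and a barrier is counted from the minimum at the reactant end of the path.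

Barriers come next. The calculation tells me that on the geometries optimised at B3LYP-D3(BJ)/def2-SVP, the saddle point's and those of the minima on both sides, the barrier in electronic energy above the minimum at the reactant end of the path in the gas phase comes to 88.8 kcal/mol at M06-2X/def2-TZVP, 86.4 kcal/mol at ωB97M-V/def2-TZVP and 81.5 kcal/mol at B3LYP-D3(BJ)/def2-SVP.

Then the reaction energies, level by level. At the geometry's own level the calculation gives a reaction energy of 62.9 kcal/mol in electronic energy between the minima at the two ends of the path at B3LYP-D3(BJ)/def2-SVP in the gas phase. The next functional gives a reaction energy of 63.2 kcal/mol in electronic energy between the minima at the two ends of the path at M06-2X/def2-TZVP//B3LYP-D3(BJ)/def2-SVP in the gas phase. The remaining one gives a reaction energy of 61.9 kcal/mol in electronic energy between the minima at the two ends of the path at ωB97M-V/def2-TZVP//B3LYP-D3(BJ)/def2-SVP in the gas phase.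

Now the shifts of the barrier against the geometry's own level, in the same order. By the calculation, going from B3LYP-D3(BJ)/def2-SVP to M06-2X/def2-TZVP//B3LYP-D3(BJ)/def2-SVP, in electronic energy in the gas phase, raises the barrier, counted from the minimum at the reactant end of the path, by 7.4 kcal/mol. Likewise, going from B3LYP-D3(BJ)/def2-SVP to ωB97M-V/def2-TZVP//B3LYP-D3(BJ)/def2-SVP, in electronic energy in the gas phase, raises the barrier, counted from the minimum at the reactant end of the path, by 4.9 kcal/mol.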